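Look with me at the ring of five reacting atoms at the saddle point of this step, `FC(F)(F)[C:8]#[N+:6][O-:7].C1CC1[C:1]#[CH:3]>>FC(F)(F)[c:8]1[n:6][o:7][c:1](C2CC2)[cH:3]1`: it runs through C8, N6, O7, C1 and C3.

The step drawn here, read from left to right, is a 1,3-dipolar cycloaddition of a nitrile oxide to an alkyne.

What can you read off the drawing? On the left, C8 carries the trifluoromethyl group and is triply bonded to N6, which bears a formal plus charge, while O7 bears a formal minus charge. In the other molecule, C1 carries the cyclopropyl group and is triply bonded to C3, the carbon with the hydrogen. Which bonds must form? Two: C8-C3 and O7-C1. On the right, both formal charges are gone, and the product is a five-membered ring with N6 and O7 as neighbours.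

Where do the structures come from? The saddle point and the minima on both sides were optimised at B3LYP-D3(BJ)/def2-SVP, and every other level here is a single point on those geometries. That leaves two open questions. How high is the barrier at the geometry's own level, and what number does each other level give for this same saddle point?

Unless the sentence names something else, read every energy as electronic energy at B3LYP-D3(BJ)/def2-SVP in the gas phase and every barrier as measured from the separated molecules. The calculation gives a barrier of 7.2 kcal/mol in electronic energy above the separated molecules at B3LYP-D3(BJ)/def2-SVP in the gas phase.

Now the other levels, one at a time. Remove the dispersion term from the name and you have a barrier of 12.0 kcal/mol in electronic energy above the separated molecules at B3LYP/def2-SVP//B3LYP-D3(BJ)/def2-SVP in the gas phase. Keep that term, change the basis set, and you have a barrier of 5.1 kcal/mol in electronic energy above the separated molecules at B3LYP-D3(BJ)/6-31G(d)//B3LYP-D3(BJ)/def2-SVP in the gas phase. The next functional, with its own basis set, yields a barrier of 12.4 kcal/mol in electronic energy above the separated molecules at M06-2X/6-311+G(d,p)//B3LYP-D3(BJ)/def2-SVP in the gas phase. The last level in our series yields a barrier of 12.2 kcal/mol in electronic energy above the separated molecules at ωB97X-D/6-311+G(d,p)//B3LYP-D3(BJ)/def2-SVP in the gas phase.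

What about the two ends of the step? The geometry's own level gives a reaction energy that comes to -89.5 kcal/mol in electronic energy between the separate, relaxed molecules of the two sides at B3LYP-D3(BJ)/def2-SVP in the gas phase. In the same order as before, the next entry is a reaction energy that comes to -84.4 kcal/mol in electronic energy between the separate, relaxed molecules of the two sides at B3LYP/def2-SVP//B3LYP-D3(BJ)/def2-SVP in the gas phase. After it stands a reaction energy that comes to -93.6 kcal/mol in electronic energy between the separate, relaxed molecules of the two sides at B3LYP-D3(BJ)/6-31G(d)//B3LYP-D3(BJ)/def2-SVP in the gas phase. The fourth level gives a reaction energy that comes to -92.0 kcal/mol in electronic energy between the separate, relaxed molecules of the two sides at M06-2X/6-311+G(d,p)//B3LYP-D3(BJ)/def2-SVP in the gas phase. The series closes with a reaction energy that comes to -91.3 kcal/mol in electronic energy between the separate, relaxed molecules of the two sides at ωB97X-D/6-311+G(d,p)//B3LYP-D3(BJ)/def2-SVP in the gas phase.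

Now set each barrier against the geometry's own level, and you have four shifts to write down. Here is the one for the level we took up first: going from B3LYP-D3(BJ)/def2-SVP to B3LYP/def2-SVP//B3LYP-D3(BJ)/def2-SVP, in electronic energy in the gas phase, raises the barrier, counted from the separated molecules, by 4.8 kcal/mol. For the second, going from B3LYP-D3(BJ)/def2-SVP to B3LYP-D3(BJ)/6-31G(d)//B3LYP-D3(BJ)/def2-SVP, in electronic energy in the gas phase, lowers the barrier, counted from the separated molecules, by 2.1 kcal/mol. For the third, going from B3LYP-D3(BJ)/def2-SVP to M06-2X/6-311+G(d,p)//B3LYP-D3(BJ)/def2-SVP, in electronic energy in the gas phase, raises the barrier, counted from the separated molecules, by 5.2 kcal/mol. And for the fourth, going from B3LYP-D3(BJ)/def2-SVP to ωB97X-D/6-311+G(d,p)//B3LYP-D3(BJ)/def2-SVP, in electronic energy in the gas phase, raises the barrier, counted from the separated molecules, by 5.0 kcal/mol.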